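`COC(=O)O[C:1]1=[CH:6][C@H:2](c2ccccc2)[N:9]=[N:5][CH2:4]1`

A: The phenyl group sits on C2, which is bonded to N9. C4 is a methylene bonded to N5, and its neighbour C1 carries the oxygen of the methyl carbonate group. C1 is joined by its double bond to C6, which links back to C2.

B: Write the step out.

A: Here it is: `COC(=O)O[C:1]1=[CH:6][C@H:2](c2ccccc2)[N:9]=[N:5][CH2:4]1>>COC(=O)O[C:1](/[CH:6]=[CH:2]\c1ccccc1)=[CH2:4].[N:9]#[N:5]`. As drawn, from left to right, this step is a retro-Diels-Alder loss of dinitrogen from a 3,6-dihydropyridazine to a diene.

B: Which bonds are involved?

A: C2-N9 and C4-N5 break. C2-C6 and C1-C4 rise to a double bond, C6-C1 drops to a single bond, and N5-N9 ends as the triple bond of dinitrogen.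

B: What would one expect from these structures alone?

A: The forecaster reasoned that a cyclic six-electron reorganization would run through a single transition state with no intermediate. It thought the step would run strongly downhill toward dinitrogen and a conjugated diene, so the transition state should be early.

B: And the height of the barrier?

A: The forecaster expected the phenyl group and the carbonate oxygen to help the departing diene take up the developing pi system, and that should keep the barrier modest.

B: Are the two breaking bonds alike?

A: The forecaster argued that the phenyl group on C2 would delocalize developing radical or cationic character. It thought C4 would get weaker help from the carbonate on C1. C2-N9 should therefore change before C4-N5.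

B: Now the calculation. What conventions apply?

A: For the energies, unless something else is named, an energy here is an electronic energy at B3LYP-D3(BJ)/def2-SVP in the gas phase, and a barrier is counted from the minimum at the reactant end of the path. Bond orders are Wiberg bond orders in the IAO basis.

B: Where do C2-N9 and C4-N5 stand near the start of the stretch?

A: At 1% of the stretch of the path in which the bonds change the electronic energy at B3LYP-D3(BJ)/def2-SVP in the gas phase is 3.0 kcal/mol above the minimum at the reactant end of the path, with C2-N9 at 1.60 Å (bond order 0.85), C4-N5 at 1.53 Å (0.92).

B: How many stages does the path have?

A: The blind forecast that the path would run in one stage holds: the path has a single stage.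

B: Where does the transition state lie?

A: The transition state comes at 31% of the stretch of the path in which the bonds change. The blind forecast that the transition state would be early holds: judged by how far the bond changes have come, the transition state is early.

B: How high is it?

A: The calculation gives a 9.9 kcal/mol barrier in electronic energy above the minimum at the reactant end of the path at B3LYP-D3(BJ)/def2-SVP in the gas phase. Beside it stands a 14.1 kcal/mol barrier in electronic energy above the minimum at the reactant end of the path at ωB97M-V/def2-TZVP//B3LYP-D3(BJ)/def2-SVP in the gas phase. As for the height of the climb, the blind forecast of 23.0 kcal/mol for the barrier in electronic energy above the minimum at the reactant end of the path at B3LYP-D3(BJ)/def2-SVP in the gas phase came out 13.1 kcal/mol too high.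

B: And the sequence of C2-N9 and C4-N5?

A: The blind forecast that C2-N9 would change before C4-N5 along the path has the numbers leaning for it: they put C2-N9 ahead, though not by enough on every measure for a firm call.

B: Where do C2-N9 and C4-N5 stand further along?

A: At 50% of the stretch of the path in which the bonds change the electronic energy at B3LYP-D3(BJ)/def2-SVP in the gas phase is 4.7 kcal/mol above the minimum at the reactant end of the path, with C2-N9 at 2.14 Å (bond order 0.26), C4-N5 at 1.95 Å (0.36). At 50% of that stretch the path is not yet at its end: the energy there lies 39.0 kcal/mol above the minimum at the product end of the path. The step as drawn has a -34.3 kcal/mol reaction energy in electronic energy between the minima at the two ends of the path at B3LYP-D3(BJ)/def2-SVP in the gas phase.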